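The bonds to be made and broken in `C[S@@:9]([CH2:2][CH3:5])=[N:1]S(=O)(=O)c1cccc(Cl)c1>>[CH2:5]=[CH2:2].C[S:9][NH:1]S(=O)(=O)c1cccc(Cl)c1` are three: H5-N1 forms, H5-C5 breaks and C2-S9 breaks. The reactant is a sulfilimine, drawn with a double bond from sulfur S9 to nitrogen N1. Besides N1, S9 carries two carbon groups, a methyl group and an ethyl group. With three different groups on it, S9 is drawn as a stereocentre of defined configuration. The ethyl group is attached through its methylene carbon C2, and its methyl end C5 holds H5 along with two further hydrogens. Counted from S9, C2 is the alpha carbon and C5 the beta carbon. N1 bears a sulfonyl group. The sulfur of that group carries two oxygens, each drawn with a double bond, and a benzene ring with a chlorine atom meta to the point of attachment. One molecule comes apart into two. In the sulfenamide, N1 now bears the former H5 and a single bond to S9, and S9 has two single bonds, one to N1 and one to the methyl group. In ethene, the other product, C5-C2 rises to a double bond, and C2 and C5 each carry two hydrogens.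

Of this reaction's class 40 reactions are computed by us and summarised on a card (the numbers of one class's reactions, counted together); each is, as drawn, a syn elimination of a sulfilimine over five centres, the nitrogen taking the beta hydrogen, giving an alkene and a sulfenamide; without exception they start from an N-acylsulfilimine with an ethyl group or a tert-butyl group on sulfur, or an N-sulfonylsulfilimine with an ethyl group or a tert-butyl group on sulfur. All energies here are electronic, at ωB97M-V/def2-TZVP//B3LYP-D3(BJ)/def2-SVP in the gas phase, and a barrier is measured from the minimum at the reactant end of the path. Eight of ten barriers of the card lie between 30.0 kcal/mol and 35.7 kcal/mol; the median is 33.9 kcal/mol. As an estimate for a member left out, the median of the others has a mean absolute error of 1.7 kcal/mol; for 70% of the members it lies within two kcal/mol. This reaction's own estimate, made without it, is 33.7 kcal/mol. Calculated, this reaction's barrier is 34.4 kcal/mol. Against the card's middle eight tenths this barrier lies inside the span. At 0.7 kcal/mol too low, the estimate's miss is smaller than the card's mean error of 1.7 kcal/mol. At the saddle point, for H5-N1 the card's middle eight tenths run from 1.40 Å to 1.47 Å, the card's estimate is 1.43 Å, the calculated length 1.43 Å; for H5-C5 the card's middle eight tenths run from 1.25 Å to 1.30 Å, the card's estimate is 1.28 Å, the calculated length 1.28 Å; for C2-S9 the card's middle eight tenths run from 2.39 Å to 2.55 Å, the card's estimate is 2.41 Å, the calculated length 2.41 Å.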